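`F[C@H:3]([CH:2]=[CH2:8])[C@@H:4](c1ccccc1)[CH:1]=[CH2:5]`

The question is how high the barrier of the step below stands, and what that number depends on.

In the reactant, fluorine sits on C3 and a phenyl group on C4, and these two carbons are bonded to each other. C3 also carries the vinyl carbons C2 and C8, and C4 carries the vinyl carbons C1 and C5. The step as drawn is `F[C@H:3]([CH:2]=[CH2:8])[C@@H:4](c1ccccc1)[CH:1]=[CH2:5]>>F/[CH:3]=[CH:2]/[CH2:8][CH2:5]/[CH:1]=[CH:4]/c1ccccc1`. As drawn, from left to right, this step is a Cope rearrangement. C3-C4 breaks and C8-C5 forms. C2-C3 rises to a double bond, C4-C1 rises to a double bond, C8-C2 drops to a single bond and C1-C5 drops to a single bond. At the transition state the reacting atoms form a ring of six atoms, lying roughly as in the boat form of cyclohexane.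

From the structures one would expect the phenyl group to gain conjugation with the new double bond. The forecaster thought that two separated trans alkenes should also be a gain over fluorine and phenyl on adjacent tetrahedral carbons. It reasoned that fluorine on an alkene carbon should trim that gain. The forecaster concluded that the step should still run clearly downhill. For the barrier, the boat shape should carry a penalty against a chair. The forecaster reasoned that the phenyl group should stabilise the partly broken bond. It judged that the fluorine should be roughly neutral. The forecaster concluded that the boat penalty should outweigh the phenyl help by a small margin.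

Now the numbers: the level is ωB97M-V/def2-TZVP//B3LYP-D3(BJ)/def2-SVP in the gas phase, the energies are given in electronic energy and a barrier is counted from the reactant at its lowest located minimum, unless something else is named. The calculation assigns the saddle point a 45.3 kcal/mol barrier in electronic energy above the reactant at its lowest located minimum at ωB97M-V/def2-TZVP//B3LYP-D3(BJ)/def2-SVP in the gas phase. The blind forecast of 34.0 kcal/mol for the barrier in electronic energy above the reactant at its lowest located minimum at ωB97M-V/def2-TZVP//B3LYP-D3(BJ)/def2-SVP in the gas phase turned out 11.3 kcal/mol too low.

A second count starts elsewhere and gives a 45.3 kcal/mol barrier in electronic energy above the minimum at the reactant end of the path at ωB97M-V/def2-TZVP//B3LYP-D3(BJ)/def2-SVP in the gas phase.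

The level of theory comes next. On the geometries optimised at B3LYP-D3(BJ)/def2-SVP, the saddle point's and those of the minima on both sides, the barrier in electronic energy above the reactant at its lowest located minimum in the gas phase comes to 35.0 kcal/mol at B3LYP-D3(BJ)/def2-SVP, 34.7 kcal/mol at B3LYP-D3(BJ)/def2-TZVP, 43.0 kcal/mol at M06-2X/6-31G(d), 38.2 kcal/mol at PBE0-D3(BJ)/def2-SVP and 45.3 kcal/mol at ωB97M-V/def2-TZVP. Set against the level of the geometries, in electronic energy in the gas phase, the change from B3LYP-D3(BJ)/def2-SVP to B3LYP-D3(BJ)/def2-TZVP//B3LYP-D3(BJ)/def2-SVP moves the barrier, counted from the reactant at its lowest located minimum, by 0.3 kcal/mol: the two values count as about the same. Turning to another functional, in electronic energy in the gas phase, the change from B3LYP-D3(BJ)/def2-SVP to PBE0-D3(BJ)/def2-SVP//B3LYP-D3(BJ)/def2-SVP raises the barrier, counted from the reactant at its lowest located minimum, by 3.2 kcal/mol. A further functional and basis set complete the comparison: in electronic energy in the gas phase, the change from B3LYP-D3(BJ)/def2-SVP to M06-2X/6-31G(d)//B3LYP-D3(BJ)/def2-SVP raises the barrier, counted from the reactant at its lowest located minimum, by 8.0 kcal/mol.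

Last comes the medium, with two continuum models for each of two solvents. Going from the gas phase to a conductor-like polarizable continuum model of acetonitrile at B3LYP-D3(BJ)/def2-SVP, in electronic energy, moves the barrier, counted from the reactant at its lowest located minimum, by 0.7 kcal/mol: the two values count as about the same. Next, going from the gas phase to the SMD (solvation model based on density) continuum model of acetonitrile at B3LYP-D3(BJ)/def2-SVP, in electronic energy, lowers the barrier, counted from the reactant at its lowest located minimum, by 1.2 kcal/mol. For the second solvent, going from the gas phase to a conductor-like polarizable continuum model of toluene at B3LYP-D3(BJ)/def2-SVP, in electronic energy, moves the barrier, counted from the reactant at its lowest located minimum, by 0.4 kcal/mol: the two values count as about the same. Finally, going from the gas phase to the SMD (solvation model based on density) continuum model of toluene at B3LYP-D3(BJ)/def2-SVP, in electronic energy, moves the barrier, counted from the reactant at its lowest located minimum, by 0.6 kcal/mol: the two values count as about the same.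

The step has a reaction energy that comes to -2.9 kcal/mol in electronic energy between the reactant and the product, each at its lowest located minimum at ωB97M-V/def2-TZVP//B3LYP-D3(BJ)/def2-SVP in the gas phase. The path shows a reaction energy that comes to -3.0 kcal/mol in electronic energy between the minima at the two ends of the path at ωB97M-V/def2-TZVP//B3LYP-D3(BJ)/def2-SVP in the gas phase. The geometry level gives a reaction energy that comes to -5.1 kcal/mol in electronic energy between the minima at the two ends of the path at B3LYP-D3(BJ)/def2-SVP in the gas phase. The blind forecast of -12.0 kcal/mol for the reaction energy in electronic energy between the reactant and the product, each at its lowest located minimum at ωB97M-V/def2-TZVP//B3LYP-D3(BJ)/def2-SVP in the gas phase turned out 9.1 kcal/mol too low.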